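A: On seeing `C=C(C)NC(C)C` turn into `C[CH-]/[NH+]=C(/C)CC`, the forecaster thought of the product before anything else. It reasoned that a species with a positive nitrogen beside a carbanion would lie above the neutral reactant in energy.

B: Let me fix the atoms before we go on. Which bonds are involved?

A: The labelled reaction is `C[C:5](=[CH2:8])[NH:2][CH:1](C)[CH3:9]>>C/[C:5]([CH2:8][CH3:9])=[NH+:2]/[CH-:1]C`. The methyl carbon C9 leaves C1 and ends on the terminal carbon C8. C1-C9 breaks. C9-C8 forms. N2 and C5 lie between the two ends.

B: What did the forecaster make of the energy gap between the two ends of the path?

A: The forecaster argued that the saddle point should look like the product, with the departing bond largely broken. It expected a late transition state on the strength of that gap.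

B: And the cost of moving a methyl group?

A: The forecaster judged that a migrating methyl carbon would be bonded only weakly to both partners at once. It reasoned that the two partial bonds should be long, because the two ends are separated by two atoms. It expected the forming bond to be somewhat the longer of the two. The forecaster assumed that donation from nitrogen would help only a little, so it expected a barrier above that of ordinary shifts of this type.

B: Then to the calculation. Where does the methyl carbon start, and where does it sit at the saddle point?

A: The optimised reactant has C1-C9 at 1.54 Å at the reactant end of the path. At the saddle point the calculation finds C1-C9 at 2.34 Å at the transition state. For this breaking bond, the forecast of 2.15 Å for C1-C9 is 0.19 Å shorter than the calculated value.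

B: And the new bond?

A: The same structure has C9-C8 at 2.17 Å. The forecast of 2.25 Å for C9-C8 is 0.08 Å longer than the calculated value and counts as a hit. But the guess that the forming bond would be the longer of the two does not hold: it is the shorter.

B: Lengths are one measure. What do the bond orders say, and how are they defined?

A: A word on definitions: charges are IAO charges and bond orders are Wiberg bond orders in the IAO basis. The migrating carbon keeps a C1-C9 bond order of 0.42 at the transition state and has a C9-C8 bond order of 0.49. The two flanking bonds show a C1-N2 bond order of 1.26 and a C5-C8 bond order of 1.44.

B: How does that read as progress along the path?

A: Along the path the bonds change in one stage. As a measure of progress, the two forming and breaking bonds have made 54% of their change in bond order on average at the transition state. On the position of the saddle point, the blind forecast that the transition state would be late does not hold: the transition state is central.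

B: Now the energies. Under which convention?

A: Throughout, energies are given in electronic energy at B3LYP-D3(BJ)/def2-SVP in the gas phase, unless something else is named, and a barrier is counted from the minimum at the reactant end of the path. The two ends are separated by a reaction energy in electronic energy between the minima at the two ends of the path at B3LYP-D3(BJ)/def2-SVP in the gas phase that comes to 30.6 kcal/mol.

B: How high is the saddle point with other functionals on the same geometry?

A: One single-point evaluation yields an 82.2 kcal/mol barrier in electronic energy above the minimum at the reactant end of the path at M06-2X/def2-TZVP//B3LYP-D3(BJ)/def2-SVP in the gas phase. The other comes out as an 83.1 kcal/mol barrier in electronic energy above the minimum at the reactant end of the path at ωB97M-V/def2-TZVP//B3LYP-D3(BJ)/def2-SVP in the gas phase.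

B: And on the surface where the geometry was optimised?

A: There the methyl shift has a 76.7 kcal/mol barrier in electronic energy above the minimum at the reactant end of the path at B3LYP-D3(BJ)/def2-SVP in the gas phase. Set against that number, the blind forecast of 68.0 kcal/mol for the barrier in electronic energy above the minimum at the reactant end of the path at B3LYP-D3(BJ)/def2-SVP in the gas phase lies 8.7 kcal/mol under the calculated value. On the same geometries the more reliable ωB97M-V/def2-TZVP gives this step a reaction energy of +38.4 kcal/mol.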